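Two bonds have to be made in `CC(C)[C:4]([C:7](C)=[O:10])=[C:5]=[O:3].C[C:9](C(F)(F)F)=[O:8]>>CC(C)[C:4]1=[C:7](C)[O:10][C@@:9](C)(C(F)(F)F)[O:8][C:5]1=[O:3]`: O10-C9 and C5-O8. Nothing breaks outright, and every other change is one of bond order. As drawn, from left to right, this step is a [4+2] cycloaddition of an alpha-oxoketene with a carbonyl compound to a 1,3-dioxin-4-one.

One partner, `C[C:7](=[O:10])[C:4](=[C:5]=[O:3])C(C)C`, is a ketene: C5 is double-bonded to both C4 and O3. C4 carries an isopropyl group and an acetyl group, whose carbonyl is made up of C7 and O10, with a methyl group on C7. The atoms O10, C7, C4 and C5 form a chain of four, and the two ends of that chain, O10 and C5, are where the new bonds start. The other partner, `C[C:9](=[O:8])C(F)(F)F`, is a ketone: C9 is double-bonded to O8 and carries a methyl group and a trifluoromethyl group. Its carbonyl supplies the other two ring atoms, with O8 going to C5 and C9 going to O10. None of the reacting atoms carries a hydrogen.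

Within the chain, C7-C4, a single bond in the ketene, rises to a double bond. O10-C7 drops to a single bond, and C4-C5 drops to a single bond as well. In the ketone, C9-O8 drops to a single bond. C5-O3 is drawn as a double bond on both sides of the arrow.

What is new in `C[C:7]1=[C:4](C(C)C)[C:5](=[O:3])[O:8][C@:9](C)(C(F)(F)F)[O:10]1` is a six-membered ring of C4, C7, O10, C9, O8 and C5. C9 now bears two ring oxygens beside its methyl and trifluoromethyl groups and is drawn as a stereocentre of one configuration, while C5 is now the carbonyl carbon of a cyclic ester.

Gas phase, electronic energies, barriers from the complex of the two partners; the geometries come from B3LYP-D3(BJ)/def2-SVP. Counted from the separated molecules this step's barrier at B3LYP/def2-SVP is 7.9 kcal/mol: the two first bind to a complex 0.7 kcal/mol below them, and it is from that complex that the climb to the saddle point starts; so the barriers here count from it. The depth of the complex is no sharp number here: in a double-zeta basis close partners borrow each other's basis functions, and that lowers both the complex and the transition state by a few kcal/mol against the separated molecules. From B3LYP/def2-SVP to B3LYP-D3(BJ)/def2-SVP this step's barrier goes from 8.6 kcal/mol to 7.0 kcal/mol: by -1.6 kcal/mol. The 248 steps of its class computed alike show -0.7 kcal/mol in the median for that change, eight of ten between -1.7 kcal/mol and +1.4 kcal/mol: this step lies inside that span. For a next step of this class computed alike: add the class's median to the barrier at B3LYP/def2-SVP and allow for 2.1 kcal/mol: in eight of ten or more of these steps the sum lay that near the barrier at B3LYP-D3(BJ)/def2-SVP. For this step the sum is 7.9 kcal/mol and the barrier at B3LYP-D3(BJ)/def2-SVP 7.0 kcal/mol: 0.9 kcal/mol apart, within the allowance; without the median added the miss is 1.6 kcal/mol; this step is itself among the 248 steps counted.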